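`Fc1c(F)c(F)c([C@@H:3]([CH2:4][CH:5]=[CH2:8])[CH:9]=[CH2:1])c(F)c1F`

Before anything else, what sits on the reacting atoms? C3 carries one hydrogen and a pentafluorophenyl ring, and it is bonded to C4 of an allyl arm and to C9 of a vinyl arm. C4 is a methylene group, C1 and C8 are terminal methylene ends, and C5 and C9 each carry one hydrogen. The ring on C3 is the one substituent on the six reacting carbons. The reaction as drawn is `Fc1c(F)c(F)c([C@@H:3]([CH2:4][CH:5]=[CH2:8])[CH:9]=[CH2:1])c(F)c1F>>Fc1c(F)c(F)c(/[CH:3]=[CH:9]/[CH2:1][CH2:8][CH:5]=[CH2:4])c(F)c1F`.

As drawn, from left to right, this step is a Cope rearrangement.

What has to change? C8-C1 forms and C4-C3 breaks. C5-C4 rises to a double bond and C3-C9 rises to a double bond, while C8-C5 drops to a single bond and C9-C1 drops to a single bond. The reactant has two terminal alkenes; the product has one terminal alkene and one internal trans alkene attached to the ring. At the saddle point the reacting atoms form a ring of six atoms, in a boat.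

How high should such a step lie? The forecaster reasoned that a boat would cost more energy than a chair. It argued that the ring on C3 would delocalize the partial unpaired character at that terminus, and it reasoned that this would lower the barrier relative to the unsubstituted diene. It judged the heavily fluorinated ring a weaker helper than an ordinary aryl group. No substituent would assist at C1 or C8. For the overall energy, gaining an internal alkene should help, and conjugation with the ring should add to that. The forecaster thought the fluorinated ring would weaken that conjugation slightly. The forecaster expected a step running downhill.

A height means nothing until its terms are fixed: here the level is ωB97M-V/def2-TZVP//B3LYP-D3(BJ)/def2-SVP in the gas phase, energies are told in electronic energy and a barrier is measured from the reactant at its lowest located minimum, save where something else is named. Now the calculation gives a barrier of 44.9 kcal/mol in electronic energy above the reactant at its lowest located minimum at ωB97M-V/def2-TZVP//B3LYP-D3(BJ)/def2-SVP in the gas phase. The blind forecast of 38.0 kcal/mol for the barrier in electronic energy above the reactant at its lowest located minimum at ωB97M-V/def2-TZVP//B3LYP-D3(BJ)/def2-SVP in the gas phase came out 6.9 kcal/mol too low.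

From which minimum does that climb start? The reactant has a lowest minimum, and the path itself ends on a minimum at its reactant side. The same saddle point also shows a barrier of 42.6 kcal/mol in electronic energy above the minimum at the reactant end of the path at ωB97M-V/def2-TZVP//B3LYP-D3(BJ)/def2-SVP in the gas phase.

What happens if the energy method changes while the geometries stay put? The barrier in electronic energy above the reactant at its lowest located minimum in the gas phase, always with the saddle point and the minima on both sides as optimised at B3LYP-D3(BJ)/def2-SVP, comes to 35.8 kcal/mol at B3LYP-D3(BJ)/def2-SVP, 34.9 kcal/mol at B3LYP-D3(BJ)/def2-TZVP, 42.2 kcal/mol at M06-2X/6-311+G(d,p), 41.8 kcal/mol at M06-2X/def2-TZVP and 44.9 kcal/mol at ωB97M-V/def2-TZVP. How far does each level stand from the level of the geometries? Take the comparisons one at a time. Set against B3LYP-D3(BJ)/def2-SVP, B3LYP-D3(BJ)/def2-TZVP//B3LYP-D3(BJ)/def2-SVP moves the barrier, counted from the reactant at its lowest located minimum, by 0.9 kcal/mol: the two values count as about the same; both barriers are in electronic energy in the gas phase. Next in the row, set against B3LYP-D3(BJ)/def2-SVP, M06-2X/6-311+G(d,p)//B3LYP-D3(BJ)/def2-SVP raises the barrier, counted from the reactant at its lowest located minimum, by 6.4 kcal/mol; both barriers are in electronic energy in the gas phase. Then, for the remaining comparison, set against B3LYP-D3(BJ)/def2-SVP, M06-2X/def2-TZVP//B3LYP-D3(BJ)/def2-SVP raises the barrier, counted from the reactant at its lowest located minimum, by 6.0 kcal/mol; both barriers are in electronic energy in the gas phase.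

Where, finally, does the step lead? The path closes with a -3.8 kcal/mol reaction energy in electronic energy between the minima at the two ends of the path at ωB97M-V/def2-TZVP//B3LYP-D3(BJ)/def2-SVP in the gas phase. The same two ends show a -5.6 kcal/mol reaction energy in electronic energy between the minima at the two ends of the path at B3LYP-D3(BJ)/def2-SVP in the gas phase. The count also yields a -1.7 kcal/mol reaction energy in electronic energy between the reactant and the product, each at its lowest located minimum at ωB97M-V/def2-TZVP//B3LYP-D3(BJ)/def2-SVP in the gas phase. The blind forecast of -5.5 kcal/mol for the reaction energy in electronic energy between the reactant and the product, each at its lowest located minimum at ωB97M-V/def2-TZVP//B3LYP-D3(BJ)/def2-SVP in the gas phase came out 3.8 kcal/mol too low.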